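`Br[c:1]1[cH:4][cH:9]o[cH:6]1.c1csc([CH:8]=[O:7])c1`

Note to self, this one is worth keeping. The ring to watch has six reacting atoms, C9, C4, C1, C6, O7 and C8, and the step as drawn is `Br[c:1]1[cH:4][cH:9]o[cH:6]1.c1csc([CH:8]=[O:7])c1>>Br[C:1]1=[CH:4][C@H:9]2O[C@@H:6]1[O:7][C@H:8]2c1cccs1`. The step drawn here, read from left to right, is a hetero-Diels-Alder reaction of a diene with a heterodienophile. The left side holds two separate molecules. One is a bromofuran: a five-membered ring whose oxygen lies between C6 and C9, the two ends of the diene, with bromine on C1 and one hydrogen each on C4, C6 and C9. The other is an aldehyde: C8 is the carbonyl carbon, O7 its oxygen, and a thiophene ring stands on C8, attached through the ring carbon next to sulfur. The right side holds a single bicyclic molecule, with the furan oxygen as the one-atom bridge between C9 and C6. Two bonds are new: C9-C8 forms, and C6-O7 forms. C1-C6 drops to a single bond, C9-C4 drops to a single bond, C8-O7 drops to a single bond, and C4-C1 rises to a double bond. Bromine now stands on that double bond. C6 ends up carrying two oxygens, the furan oxygen and O7. C9, C6 and C8 are each drawn as stereocentres in the product. Both reaction energies are taken between the separate, relaxed molecules of the two sides, the reactant side's energy being taken off the product side's; throughout this class two molecules become one; geometries, harmonic frequencies and energies are all computed at B3LYP-D3(BJ)/def2-SVP in the gas phase; 298.15 K, every species an ideal gas at 1 atm. The electronic reaction energy of this step, 8.3 kcal/mol, becomes 24.8 kcal/mol in free energy: the correction amounts to +16.5 kcal/mol. Two molecules end as one, so free motion has turned into vibration: the entropy term alone comes to +14.0 kcal/mol; beside the entropy term stands +2.5 kcal/mol of zero-point energy and thermal enthalpy. Whatever the class, over 22,021 computed steps in which two molecules become one, the largest with 28 non-hydrogen atoms, the middle one of the corrections is +18.1 kcal/mol; four in five stay between +16.1 kcal/mol and +19.7 kcal/mol; where no class is known, add 18.1 kcal/mol to the electronic reaction energy and keep a margin of 2.0 kcal/mol. That count is mostly of cycloadditions, though, and a whole class of any kind can lie outside its margin, often at about 15 kcal/mol. For the 648 steps counted in this class alone the correction has a median of +18.7 kcal/mol and spans +17.1 kcal/mol to +19.4 kcal/mol in four cases of five; the step told here stands under that range. To estimate the reaction energy in free energy of a further step of this class, add 18.7 kcal/mol to its electronic reaction energy and allow 1.6 kcal/mol, as far as that range reaches from the median; the margins told here describe the correction's spread, not the reaction energy's accuracy. For this step the coarser estimate is 26.4 kcal/mol, the computed value 24.8 kcal/mol: 1.6 kcal/mol away, inside the coarser rule's margin of 2.0 kcal/mol. The class's rule yields 8.3 kcal/mol plus 18.7 kcal/mol, that is 27.0 kcal/mol, and leaves 2.2 kcal/mol to the computed 24.8 kcal/mol: outside the class's margin of 1.6 kcal/mol; the nearer estimate is the coarser one.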